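Start with what the drawing itself can vouch for. The fluoro member runs as `c1ccc(-[c:6]2[cH:9][cH:7]o[cH:3]2)cc1.FC[CH:8]=[O:5]>>FC[C@@H:8]1[C@H:3]2O[C@H:7]([CH:9]=[C:6]2c2ccccc2)[O:5]1`: the furan `c1ccc(-[c:6]2[cH:9][cH:7]o[cH:3]2)cc1` meets the aldehyde `[O:5]=[CH:8]CF`. Two bonds form, C3-C8 and C7-O5. In the drawn product, C8-O5 has dropped to a single bond, C3-C6 and C9-C7 have each dropped to a single bond, and C6-C9 has risen to a double bond. The phenyl group sits on C6, next to C3, the ring carbon that gains a bond to C8.

The second reaction keeps this furan and takes the aldehyde `[O:5]=[CH:8]CC(F)F` as its partner. What has to be known about the change is where it sits. The carbon attached to C8 carries a fluorine atom in the fluoro member and a difluoromethyl group in the difluoromethyl member. That carbon neither gains nor loses a bond, and it stands next to C8, a reacting atom.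

Two questions are open. What does this one exchange do to the barrier? And how far has each new bond come in each member?

The barrier needs its terms stated: unless something else is named, barriers are counted from the separated molecules and given in electronic energy, in the gas phase, at ωB97M-V/def2-TZVP//B3LYP-D3(BJ)/def2-SVP. Between the two aldehydes, going from the fluoro member to the difluoromethyl member raises the barrier in electronic energy above the separated molecules at ωB97M-V/def2-TZVP//B3LYP-D3(BJ)/def2-SVP in the gas phase by 1.7 kcal/mol, from 18.8 kcal/mol to 20.5 kcal/mol.

The bonds at the transition state come next, and the bond orders are of Wiberg's kind, in the IAO basis, at B3LYP-D3(BJ)/def2-SVP. The group stands next to C8. The bond to ask about next is C3-C8, with C7-O5 as the bond to hold it against. Which of the two has come further in the fluoro member? In the calculation, C3-C8 is further along than C7-O5 at the transition state of the fluoro member. And what of the other aldehyde? Here, at the transition state of the difluoromethyl member, C7-O5 is less advanced than C3-C8.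

A sceptic then asks for the amounts, bond by bond and member by member. Set side by side, the two members are about the same in the mean share of their change in bond order that the two forming bonds have made, the share of its change in bond order that C3-C8 has made, the share of its change in bond order that C7-O5 has made and the synchronicity, all at the transition state. Where do these saddle points lie on the path from the separated molecules to the product? On that count, the transition state is central in both members.

How do the two reactions end? For the two products, the reaction energy in electronic energy between the separate, relaxed molecules of the two sides at ωB97M-V/def2-TZVP//B3LYP-D3(BJ)/def2-SVP in the gas phase for the fluoro member, -3.7 kcal/mol, and that for the difluoromethyl member, -2.8 kcal/mol, are about the same.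

One check remains: what do the two barriers look like at the level of the geometries themselves? The barrier in electronic energy above the separated molecules at B3LYP-D3(BJ)/def2-SVP in the gas phase for the difluoromethyl member, 18.4 kcal/mol, is higher than that for the fluoro member, 15.1 kcal/mol.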